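`COC(=O)[C:1](C#N)=[N+:2]=[N-:6].c1coc([C:9]#[N:3])n1`

The ring in which the bonds change has five atoms, C1, N2, N6, N3 and C9, and the reaction that closes it is drawn as `COC(=O)[C:1](C#N)=[N+:2]=[N-:6].c1coc([C:9]#[N:3])n1>>COC(=O)[C@:1]1(C#N)[N:2]=[N:6][N:3]=[C:9]1c1ncco1`. As drawn, from left to right, this step is a 1,3-dipolar cycloaddition of a diazo compound to a cyano group. The first partner carries the ester group and a cyano group on C1, the carbon of the diazo unit, and N2 and N6 are the two nitrogens beyond it. The second partner carries its cyano group on the oxazole ring, with C9 as the carbon and N3 as the nitrogen of that group. Two bonds form in the drawing, C1-C9 and N6-N3, while C1-N2 drops to a single bond and C9-N3 drops from a triple to a double bond. C1 keeps the ester and cyano groups in the product, and C9 keeps the oxazole ring.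

A discussion of this step begins with the height of its saddle point. How high does that point stand? In which kind of energy is the height given, and from which zero is it counted? Energies are given in electronic energy at ωB97M-V/def2-TZVP//B3LYP-D3(BJ)/def2-SVP in the gas phase and a barrier is counted from the separated molecules, unless something else is named. The saddle point of this step carries a barrier of 25.7 kcal/mol in electronic energy above the separated molecules at ωB97M-V/def2-TZVP//B3LYP-D3(BJ)/def2-SVP in the gas phase.

What becomes of that figure as other kinds of energy take the place of the bare electronic energy? Adding zero-point energy leads to a barrier of 26.2 kcal/mol in electronic energy with zero-point energy above the separated molecules at ωB97M-V/def2-TZVP//B3LYP-D3(BJ)/def2-SVP in the gas phase. Enthalpy comes next, with a barrier of 25.8 kcal/mol in enthalpy above the separated molecules at ωB97M-V/def2-TZVP//B3LYP-D3(BJ)/def2-SVP in the gas phase. Free energy follows, with a barrier of 39.3 kcal/mol in free energy (harmonic, 1 atm) above the separated molecules at ωB97M-V/def2-TZVP//B3LYP-D3(BJ)/def2-SVP in the gas phase. The treatment of low modes after Grimme places the entropy of each vibration between that of a harmonic oscillator and that of a free rotor, closer to the rotor the softer the vibration, while zero-point energy and enthalpy stay harmonic. That treatment yields a barrier of 40.3 kcal/mol in free energy (low modes after Grimme, 1 atm) above the separated molecules at ωB97M-V/def2-TZVP//B3LYP-D3(BJ)/def2-SVP in the gas phase. The standard state is the last choice in this series. The harmonic treatment on the other standard state comes to a barrier of 37.4 kcal/mol in free energy (harmonic, 1 M) above the separated molecules at ωB97M-V/def2-TZVP//B3LYP-D3(BJ)/def2-SVP in the gas phase. The treatment after Grimme on that standard state comes to a barrier of 38.4 kcal/mol in free energy (low modes after Grimme, 1 M) above the separated molecules at ωB97M-V/def2-TZVP//B3LYP-D3(BJ)/def2-SVP in the gas phase.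

Every count so far has begun at the separated molecules. From where else can it begin? The two partners also form a complex, the minimum at the reactant end of the path, and that minimum is a starting point of its own. Taken from that complex, the saddle point has a barrier of 32.3 kcal/mol in electronic energy above the complex of the two partners at ωB97M-V/def2-TZVP//B3LYP-D3(BJ)/def2-SVP in the gas phase. Free energy from the same complex shows a barrier of 33.5 kcal/mol in free energy (low modes after Grimme, 1 M) above the complex of the two partners at ωB97M-V/def2-TZVP//B3LYP-D3(BJ)/def2-SVP in the gas phase. For the two zeros themselves, counted from the complex of the two partners the barrier in electronic energy at B3LYP-D3(BJ)/def2-SVP in the gas phase is 9.0 kcal/mol higher than counted from the separated molecules. The depth of the complex is no sharp number here: in a double-zeta basis close partners borrow each other's basis functions, and that lowers both the complex and the transition state by a few kcal/mol against the separated molecules.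

What remains is where the step leads. The path ends with a reaction energy that comes to 8.3 kcal/mol in electronic energy between the minima at the two ends of the path at B3LYP-D3(BJ)/def2-SVP in the gas phase. The step closes with a reaction energy that comes to 3.0 kcal/mol in electronic energy between the minima at the two ends of the path at ωB97M-V/def2-TZVP//B3LYP-D3(BJ)/def2-SVP in the gas phase.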